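A: Two bonds change in `O=C(NO)c1ccc(-c2cn([C@H]3C[C@H](CO)[N:8](CCCc4ccccc4)C3)nn2)cc1.[CH3:3][Br:4]>>O=C(NO)c1ccc(-c2cn([C@H]3C[C@H](CO)[N@+:8](CCCc4ccccc4)([CH3:3])C3)nn2)cc1.[Br-:4]`: N8-C3 forms and C3-Br4 breaks.

B: Where do those atoms sit in the drawn structures?

A: The substrate has a saturated five-membered ring holding one nitrogen. That nitrogen is N8, and it carries a three-carbon chain ending in a phenyl ring. C3 is the methyl carbon of the bromomethane, and Br4 is its bromine. In the product N8 bears four carbon substituents and a positive formal charge, and Br4 stands alone as bromide with a negative charge.

A: As drawn, from left to right, this step is a displacement of halide from an alkyl halide by a tertiary amine.

B: Then the open questions. How high is the saddle point between those two sides? Is there one number for that height, or several? Which choices separate them?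

A: For the numbers below, unless the sentence names something else, read every energy as electronic energy from OrbMol v2 in the gas phase and every barrier as measured from the separated molecules. The neural network potential OrbMol v2 stands in for ωB97M-V/def2-TZVPD throughout; only one starting conformer was followed.

B: So what does the step cost on that convention?

A: The calculation finds a 24.8 kcal/mol barrier above the separated molecules, in electronic energy for this step.

B: Now change the kind of energy. What does free energy make of the same saddle point?

A: The same structures carry a 38.4 kcal/mol barrier above the separated molecules, in free energy (low modes after Grimme, 1 atm). Free energy (low modes after Grimme, 1 atm) in place of electronic energy raises the barrier, counted from the separated molecules, by 13.6 kcal/mol.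

B: That free energy belongs to one standard state. What is a standard state, and what does a change of it do here?

A: For a dissolved species, the standard state is the fixed reference concentration at which its free energy is quoted. On the molar reference, the step shows a 36.5 kcal/mol barrier above the separated molecules, in free energy (low modes after Grimme, 1 M). Free energy (low modes after Grimme, 1 M) in place of electronic energy raises the barrier, counted from the separated molecules, by 11.7 kcal/mol.

B: Every one of these barriers uses one zero. Does the calculation hold another?

A: It does, and with that second zero the step shows a 27.7 kcal/mol barrier above the complex of the two partners, in electronic energy.

B: How far apart do the two zeros lie?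

A: Counted from the complex of the two partners the barrier in electronic energy is 2.9 kcal/mol higher than counted from the separated molecules.

B: And the free energy on that second zero?

A: The step has a 31.0 kcal/mol barrier above the complex of the two partners, in free energy (low modes after Grimme, 1 atm).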